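`O=C(C(F)(F)F)[C:8]1=[CH:5][CH:2]=[CH:7][C@H:1]1[SiH3:9]`

Si9-C7 forms and Si9-C1 breaks, and with these two bonds the silyl group moves from one ring carbon to its neighbour. One molecule rearranges; nothing comes in and nothing leaves, so starting material and product are isomers. The starting material is `O=C(C(F)(F)F)[C:8]1=[CH:5][CH:2]=[CH:7][C@H:1]1[SiH3:9]`. Its ring is five-membered and all carbon, with two double bonds. C1 is the saturated ring carbon, and it holds the silyl group and one hydrogen. Its two ring neighbours are C7 and C8. C7 carries one hydrogen, and so do C2 and C5, the two ring carbons further round. C8 carries no hydrogen; it holds the ketone, whose carbonyl carbon bears a trifluoromethyl group, so the substituent on the ring is a trifluoroacetyl group. The silyl group therefore starts right next to the carbon with the ketone and moves to the ring neighbour on the other side of C1. The double bonds in the ring have to move as well. C5-C8 drops to a single bond, C7-C2 drops to a single bond, C1-C8 rises to a double bond and C2-C5 rises to a double bond. The product is `O=C(C(F)(F)F)[C:8]1=[CH:1][C@H:7]([SiH3:9])[CH:2]=[CH:5]1`. Its ring is again five-membered and all carbon, with two double bonds. The saturated ring carbon is now C7, holding the silyl group and one hydrogen, while C1 keeps its hydrogen and is now a double-bonded ring carbon. The trifluoroacetyl group stays on C8 throughout. In the product C1 stands between the carbon with the silyl group and the carbon with the ketone. Each structure is drawn with one stereocentre: C1 in the starting material, C7 in the product.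

For this reaction's class there is a card, counted over 43 reactions that we computed ourselves; as drawn, each is a [1,5]-sigmatropic shift of a silyl group around a cyclopentadiene ring, and each has a path that joins its two ends; all of them are computed here along the path that moves the silyl group from the saturated ring carbon to the neighbouring ring carbon on the side away from the ring's other group, and start from a 5-(dimethylsilyl)cyclopentadiene with a group at position 1, a 5-silylcyclopentadiene with a group at position 1 or a 5-(trimethylsilyl)cyclopentadiene with a group at position 1. At ωB97M-V/def2-TZVP//B3LYP-D3(BJ)/def2-SVP in the gas phase, all energies are electronic; a barrier counts from the minimum at the reactant end of the path. From 12.3 kcal/mol to 14.3 kcal/mol run the middle eight tenths of the card's barriers; the median of all is 12.8 kcal/mol. Tried on its own members, each left out in turn, the median of the others misses the calculated barrier by 0.7 kcal/mol on the mean; 91% of these estimates lie within two kcal/mol. Made without this reaction, the estimate is 12.8 kcal/mol. The barrier from the calculation itself is 9.5 kcal/mol. That lies under the lower end of the span of the card's middle eight tenths. The estimate missed by 3.3 kcal/mol, too high; that is larger than the card's mean error of 0.7 kcal/mol. At the saddle point, for Si9-C7 the card's middle eight tenths run from 2.14 Å to 2.20 Å, the card's estimate is 2.15 Å, the calculated length 2.18 Å; for Si9-C1 the card's middle eight tenths run from 2.14 Å to 2.19 Å, the card's estimate is 2.16 Å, the calculated length 2.18 Å. As judged by how far its bonds have changed, the saddle point is central.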